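What changes, bond by bond, when this alcohol meets this imine?

Start from the groups at the reacting atoms, in the reaction as drawn: `[CH3:4][OH:8].CC(C)/[CH:9]=[N:3]/C>>[CH2:4]=[O:8].CC(C)[CH2:9][NH:3]C`. As drawn, from left to right, this step is an uncatalysed transfer of two hydrogens from an alcohol to an imine.

The alcohol is methanol: C4 bears three hydrogens, H4 among them, and O8 bears H8. In the imine, C9 and N3 share a double bond; C9 bears an isopropyl group and one hydrogen, and N3 bears a methyl group. On the product side stand formaldehyde, with C4 and O8 as its carbon and oxygen, and an amine in which C9 bears the isopropyl group and two hydrogens, while N3 bears the methyl group and one hydrogen. H4 passes from C4 to C9: H4-C9 forms and H4-C4 breaks. H8 passes from O8 to N3: H8-N3 forms and O8-H8 breaks. C4-O8 rises to a double bond, and C9-N3 drops to a single bond.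

All energies are electronic energies in the gas phase; both levels are run on one set of geometries, from B3LYP-D3(BJ)/def2-SVP; by reaction energy is meant the difference between the separate, relaxed molecules of the two sides. This step's reaction energy is -0.3 kcal/mol at B3LYP-D3(BJ)/def2-SVP and 1.4 kcal/mol at ωB97M-V/def2-TZVP; the shift is +1.7 kcal/mol; the reaction energy's sign turns between the two levels. Over 168 counted steps of this class, the shift has its median at +1.7 kcal/mol; +0.2 kcal/mol to +2.8 kcal/mol holds eight of ten; this step, one of those counted, lies inside that span. As to a further step of the class, add 1.7 kcal/mol to its reaction energy at B3LYP-D3(BJ)/def2-SVP to estimate the one at ωB97M-V/def2-TZVP; 1.5 kcal/mol is the margin, as far as that span reaches from the median; such a margin covers the move from one level to the other and says nothing of the error left at the second. Worked on this step, -0.3 kcal/mol plus 1.7 kcal/mol makes 1.4 kcal/mol: the value at ωB97M-V/def2-TZVP, to the tenth.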